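The question is how high the barrier of the step below is and on what that number depends. In the reactant `CO[C@@H:1]([CH:6]=[CH2:9])[C@H:2](OC)[CH:3]=[CH2:4]`, C1 and C2 are bonded to each other, and each carries a methoxy group and a vinyl group. The vinyl group on C1 is made of C6 and C9, and the one on C2 of C3 and C4. The whole step as drawn is `CO[C@@H:1]([CH:6]=[CH2:9])[C@H:2](OC)[CH:3]=[CH2:4]>>CO/[CH:1]=[CH:6]/[CH2:9][CH2:4]/[CH:3]=[CH:2]\OC`.

As drawn, from left to right, this step is a Cope rearrangement.

C9-C4 forms and C1-C2 breaks. C6-C1 rises to a double bond, C2-C3 rises to a double bond, C9-C6 drops to a single bond and C3-C4 drops to a single bond. The reacting atoms form a ring of six atoms at the saddle point, and its shape is a chair.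

From the structures one would expect the two methoxy groups to weaken the breaking bond and to ease the radical-like character at the saddle point. The barrier should therefore fall below that of the parent without methoxy groups. The forecaster assumed a small cost from one pseudoaxial methoxy group. The product should gain from two enol ethers in place of two allylic ethers. It should gain again from two internal alkenes in place of two terminal vinyl groups. The forecaster concluded that the step would be clearly downhill.

Energies are given in electronic energy at ωB97M-V/def2-TZVP//B3LYP-D3(BJ)/def2-SVP in the gas phase and a barrier is counted from the reactant at its lowest located minimum, unless something else is named. On that footing the calculation arrives at a 37.7 kcal/mol barrier at ωB97M-V/def2-TZVP//B3LYP-D3(BJ)/def2-SVP in the gas phase, in electronic energy, above the reactant at its lowest located minimum. The blind forecast of 28.0 kcal/mol for the barrier in electronic energy above the reactant at its lowest located minimum at ωB97M-V/def2-TZVP//B3LYP-D3(BJ)/def2-SVP in the gas phase lies 9.7 kcal/mol under the calculated value.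

From where is the barrier counted? The same saddle point, seen from a second starting point, stands at a 35.2 kcal/mol barrier at ωB97M-V/def2-TZVP//B3LYP-D3(BJ)/def2-SVP in the gas phase, in electronic energy, above the minimum at the reactant end of the path.

What does the level of theory do? With the saddle point and the minima on both sides kept as optimised at B3LYP-D3(BJ)/def2-SVP, the barrier in electronic energy above the reactant at its lowest located minimum in the gas phase comes to 29.8 kcal/mol at B3LYP-D3(BJ)/def2-SVP, 33.1 kcal/mol at B3LYP/6-31G(d), 34.4 kcal/mol at M06-2X/6-311+G(d,p), 37.3 kcal/mol at ωB97X-D/def2-TZVP and 37.7 kcal/mol at ωB97M-V/def2-TZVP. Level by level, going from B3LYP-D3(BJ)/def2-SVP to B3LYP/6-31G(d)//B3LYP-D3(BJ)/def2-SVP, in electronic energy in the gas phase, raises the barrier, counted from the reactant at its lowest located minimum, by 3.3 kcal/mol. In the same way, going from B3LYP-D3(BJ)/def2-SVP to M06-2X/6-311+G(d,p)//B3LYP-D3(BJ)/def2-SVP, in electronic energy in the gas phase, raises the barrier, counted from the reactant at its lowest located minimum, by 4.6 kcal/mol. Likewise, going from B3LYP-D3(BJ)/def2-SVP to ωB97X-D/def2-TZVP//B3LYP-D3(BJ)/def2-SVP, in electronic energy in the gas phase, raises the barrier, counted from the reactant at its lowest located minimum, by 7.5 kcal/mol.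

Two media, each under two models, come last. Going from the gas phase to a conductor-like polarizable continuum model of toluene at B3LYP-D3(BJ)/def2-SVP, in electronic energy, moves the barrier, counted from the reactant at its lowest located minimum, by 0.7 kcal/mol: the two values count as about the same. Then, going from the gas phase to the SMD (solvation model based on density) continuum model of toluene at B3LYP-D3(BJ)/def2-SVP, in electronic energy, moves the barrier, counted from the reactant at its lowest located minimum, by 0.2 kcal/mol: the two values count as about the same. For the other medium, going from the gas phase to a conductor-like polarizable continuum model of acetonitrile at B3LYP-D3(BJ)/def2-SVP, in electronic energy, raises the barrier, counted from the reactant at its lowest located minimum, by 1.3 kcal/mol. Next, going from the gas phase to the SMD (solvation model based on density) continuum model of acetonitrile at B3LYP-D3(BJ)/def2-SVP, in electronic energy, moves the barrier, counted from the reactant at its lowest located minimum, by 0.4 kcal/mol: the two values count as about the same.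

Where does the step lead? The step ends with a -6.6 kcal/mol reaction energy at ωB97M-V/def2-TZVP//B3LYP-D3(BJ)/def2-SVP in the gas phase, in electronic energy, between the reactant and the product, each at its lowest located minimum. The blind forecast of -13.0 kcal/mol for the reaction energy in electronic energy between the reactant and the product, each at its lowest located minimum at ωB97M-V/def2-TZVP//B3LYP-D3(BJ)/def2-SVP in the gas phase lies 6.4 kcal/mol under the calculated value. The path has a -9.1 kcal/mol reaction energy at ωB97M-V/def2-TZVP//B3LYP-D3(BJ)/def2-SVP in the gas phase, in electronic energy, between the minima at the two ends of the path. It also has a -11.3 kcal/mol reaction energy at B3LYP-D3(BJ)/def2-SVP in the gas phase, in electronic energy, between the minima at the two ends of the path.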